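Start with what sits on the reacting atoms in `N#CC[N:2]=[N+:9]=[N-:1].C[C:8]#[C:7]c1ccco1>>C[c:8]1[n:2](CC#N)[n:9][n:1][c:7]1-c1ccco1`. The azide nitrogen N2 carries a cyanomethyl group, while N9 in the middle of the azide and N1 at its end carry nothing. On the alkyne, C8 bears a methyl group and C7 bears a furan ring. Two bonds form, N2-C8 and N1-C7, and the cyano group and the furan ring come through as drawn. The new ring in the product has five atoms, three of them nitrogen.

The step drawn here, read from left to right, is a 1,3-dipolar cycloaddition of an azide to an alkyne.

From these structures alone, a forecaster made two calls. The forecaster pictured both new bonds forming in one transition state. It reasoned that the azide must bend and that the alkyne must distort from linearity. The forecaster judged that the furan ring would do little to lower the barrier. The methyl group was thought to add a small cost. For the overall change, the forecaster reasoned that two pi bonds are traded for two new sigma bonds. It expected a strongly negative reaction energy, with an aromatic ring formed in the product.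

How high is the climb? Unless something else is named, barriers are counted from the separated molecules and given in electronic energy, in the gas phase, at ωB97M-V/def2-TZVP//B3LYP-D3(BJ)/def2-SVP. On that count, the step needs a barrier of 19.0 kcal/mol at ωB97M-V/def2-TZVP//B3LYP-D3(BJ)/def2-SVP in the gas phase, in electronic energy, above the separated molecules. The blind forecast of 25.0 kcal/mol for the barrier in electronic energy above the separated molecules at ωB97M-V/def2-TZVP//B3LYP-D3(BJ)/def2-SVP in the gas phase came out 6.0 kcal/mol too high.

What does the climb look like in the other kinds of energy? Zero-point energy is the next thing to bring in, and the climb comes out as a barrier of 19.8 kcal/mol at ωB97M-V/def2-TZVP//B3LYP-D3(BJ)/def2-SVP in the gas phase, in electronic energy with zero-point energy, above the separated molecules. Enthalpy gives a barrier of 19.3 kcal/mol at ωB97M-V/def2-TZVP//B3LYP-D3(BJ)/def2-SVP in the gas phase, in enthalpy, above the separated molecules. Free energy is the number a synthetic chemist tends to reach for, and the harmonic treatment gives a barrier of 32.4 kcal/mol at ωB97M-V/def2-TZVP//B3LYP-D3(BJ)/def2-SVP in the gas phase, in free energy (harmonic, 1 atm), above the separated molecules. At B3LYP-D3(BJ)/def2-SVP in the gas phase, free energy (harmonic, 1 atm) in place of electronic energy raises the barrier, counted from the separated molecules, by 13.4 kcal/mol.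

The treatment of low modes after Grimme gives each vibration an entropy between that of a harmonic oscillator and that of a free rotor, closer to the rotor the softer the vibration, while zero-point energy and enthalpy stay harmonic. With that treatment, the calculation arrives at a barrier of 33.3 kcal/mol at ωB97M-V/def2-TZVP//B3LYP-D3(BJ)/def2-SVP in the gas phase, in free energy (low modes after Grimme, 1 atm), above the separated molecules. The standard state is the remaining choice. The harmonic route now gives a barrier of 30.5 kcal/mol at ωB97M-V/def2-TZVP//B3LYP-D3(BJ)/def2-SVP in the gas phase, in free energy (harmonic, 1 M), above the separated molecules. The Grimme route gives a barrier of 31.4 kcal/mol at ωB97M-V/def2-TZVP//B3LYP-D3(BJ)/def2-SVP in the gas phase, in free energy (low modes after Grimme, 1 M), above the separated molecules.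

Where does the step lead? The path ends with a reaction energy of -70.8 kcal/mol at ωB97M-V/def2-TZVP//B3LYP-D3(BJ)/def2-SVP in the gas phase, in electronic energy, between the minima at the two ends of the path. The same path carries a reaction energy of -69.3 kcal/mol at B3LYP-D3(BJ)/def2-SVP in the gas phase, in electronic energy, between the minima at the two ends of the path. The two sides give a reaction energy of -74.5 kcal/mol at ωB97M-V/def2-TZVP//B3LYP-D3(BJ)/def2-SVP in the gas phase, in electronic energy, between the separate, relaxed molecules of the two sides. The blind forecast of -62.0 kcal/mol for the reaction energy in electronic energy between the separate, relaxed molecules of the two sides at ωB97M-V/def2-TZVP//B3LYP-D3(BJ)/def2-SVP in the gas phase came out 12.5 kcal/mol too high.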